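`O[NH:7][CH2:3][O:9][CH3:2]`

Bookkeeping first. C2-N7 forms. C2-O9 breaks and C3-N7 breaks. C3-O9 rises to a double bond. Those four changes make up the whole step: `O[NH:7][CH2:3][O:9][CH3:2]>>[O:9]=[CH2:3].O[NH:7][CH3:2]`.

Reading the starting material `O[NH:7][CH2:3][O:9][CH3:2]`: N7 carries a hydroxyl group and one hydrogen, and it is joined to the methylene carbon C3. C3 is joined to O9, and O9 holds the methyl carbon C2. So the chain runs N7, C3, O9, C2, and the methyl group has to be handed from O9 to N7 across the C3 in between. What is left of the middle, C3 with O9, leaves as `C=O`. N7, still bearing its hydroxyl group, ends up with the methyl group as `CNO`.

At the saddle point the reacting atoms N7, C3, O9 and C2 form a ring of four atoms. The saddle point and the minima on both sides of it were optimised at B3LYP-D3(BJ)/def2-SVP in the gas phase. Every other level in these notes is a single point on those same structures.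

Questions to keep open while reading on. How high is the barrier for passing a methyl group through this four-membered arrangement? What does the dispersion term do to it? What does a different level give for it, and for the reaction energy?

Convention for everything below: barriers are counted from the minimum at the reactant end of the path; unless something else is named they are given in electronic energy, in the gas phase, at B3LYP-D3(BJ)/def2-SVP.

For the geometry's own level the calculation gives a barrier in electronic energy above the minimum at the reactant end of the path at B3LYP-D3(BJ)/def2-SVP in the gas phase that comes to 70.0 kcal/mol. The two ends of the path are separated by a reaction energy in electronic energy between the minima at the two ends of the path at B3LYP-D3(BJ)/def2-SVP in the gas phase that comes to 4.2 kcal/mol.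

Next the same functional and basis set with the dispersion term left off. Here the step has a barrier in electronic energy above the minimum at the reactant end of the path at B3LYP/def2-SVP//B3LYP-D3(BJ)/def2-SVP in the gas phase that comes to 71.3 kcal/mol. As a shift, at B3LYP-D3(BJ)/def2-SVP, in electronic energy, the D3(BJ) dispersion term lowers the barrier, counted from the minimum at the reactant end of the path, by 1.3 kcal/mol. The matching energy of reaction is a reaction energy in electronic energy between the minima at the two ends of the path at B3LYP/def2-SVP//B3LYP-D3(BJ)/def2-SVP in the gas phase that comes to 4.7 kcal/mol.

Then the third level, again as a single point. The computed result is a barrier in electronic energy above the minimum at the reactant end of the path at ωB97M-V/def2-TZVP//B3LYP-D3(BJ)/def2-SVP in the gas phase that comes to 73.8 kcal/mol. With it comes a reaction energy in electronic energy between the minima at the two ends of the path at ωB97M-V/def2-TZVP//B3LYP-D3(BJ)/def2-SVP in the gas phase that comes to 7.4 kcal/mol. For the barrier, set against B3LYP-D3(BJ)/def2-SVP, ωB97M-V/def2-TZVP//B3LYP-D3(BJ)/def2-SVP raises the barrier, counted from the minimum at the reactant end of the path, by 3.8 kcal/mol, both in electronic energy in the gas phase.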